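`O=[C:4]=[C:5](Cl)Cl.CCC(C)(C)[C:8]#[CH:1]`

Start with the atoms that react. On one partner, C4 carries the oxygen by a double bond and is joined by another double bond to C5, and C5 carries two chlorine atoms. On the other partner, C8 and C1 are the two ends of a triple bond. C8 carries a quaternary carbon with two methyl groups and an ethyl group, and C1 carries a hydrogen atom.

What changes between the two sides? The reaction reads `O=[C:4]=[C:5](Cl)Cl.CCC(C)(C)[C:8]#[CH:1]>>CCC(C)(C)[C:8]1=[CH:1][C:4](=O)[C:5]1(Cl)Cl`. C5-C8 forms and C4-C1 forms. C5-C4 drops to a single bond. C1-C8, a triple bond on the left, stands as a double bond on the right. The oxygen stays on C4, and both chlorine atoms stay on C5. The product holds a four-membered ring.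

As drawn, from left to right, this step is a [2+2] cycloaddition of a ketene with an alkyne to a cyclobutenone.

How high is the barrier on the way there? The saddle point and the minima on both sides were optimised at B3LYP-D3(BJ)/def2-SVP. What follows is electronic energy at B3LYP-D3(BJ)/def2-SVP in the gas phase, with each barrier counted from the separated molecules, wherever nothing else is named. The step has a barrier that comes to 6.1 kcal/mol in electronic energy above the separated molecules at B3LYP-D3(BJ)/def2-SVP in the gas phase.

What does a barrier look like at other levels? Three further levels enter here, each as a single point on those geometries. A single point with another basis set gives a barrier that comes to 12.3 kcal/mol in electronic energy above the separated molecules at B3LYP/6-31G(d)//B3LYP-D3(BJ)/def2-SVP in the gas phase. Back on the basis set of the optimisation, the next single point gives a barrier that comes to 3.7 kcal/mol in electronic energy above the separated molecules at PBE0-D3(BJ)/def2-SVP//B3LYP-D3(BJ)/def2-SVP in the gas phase. The remaining one gives a barrier that comes to 10.0 kcal/mol in electronic energy above the separated molecules at ωB97X-D/def2-SVP//B3LYP-D3(BJ)/def2-SVP in the gas phase.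

And what lies between the two sides of the reaction as a whole? The level of the optimisation gives a -60.9 kcal/mol reaction energy in electronic energy between the separate, relaxed molecules of the two sides at B3LYP-D3(BJ)/def2-SVP in the gas phase. The single point with the other basis set gives a -52.8 kcal/mol reaction energy in electronic energy between the separate, relaxed molecules of the two sides at B3LYP/6-31G(d)//B3LYP-D3(BJ)/def2-SVP in the gas phase. The next single point gives a -69.7 kcal/mol reaction energy in electronic energy between the separate, relaxed molecules of the two sides at PBE0-D3(BJ)/def2-SVP//B3LYP-D3(BJ)/def2-SVP in the gas phase. The remaining one gives a -65.4 kcal/mol reaction energy in electronic energy between the separate, relaxed molecules of the two sides at ωB97X-D/def2-SVP//B3LYP-D3(BJ)/def2-SVP in the gas phase.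

How large is the shift of each barrier against the level of the optimisation, and in which direction? Take the levels in the sequence used above. To begin with, going from B3LYP-D3(BJ)/def2-SVP to B3LYP/6-31G(d)//B3LYP-D3(BJ)/def2-SVP, in electronic energy in the gas phase, raises the barrier, counted from the separated molecules, by 6.2 kcal/mol. Next, going from B3LYP-D3(BJ)/def2-SVP to PBE0-D3(BJ)/def2-SVP//B3LYP-D3(BJ)/def2-SVP, in electronic energy in the gas phase, lowers the barrier, counted from the separated molecules, by 2.4 kcal/mol. Finally, going from B3LYP-D3(BJ)/def2-SVP to ωB97X-D/def2-SVP//B3LYP-D3(BJ)/def2-SVP, in electronic energy in the gas phase, raises the barrier, counted from the separated molecules, by 3.9 kcal/mol. Outside that comparison, ωB97M-V/def2-TZVP, which benchmarks usually find more accurate, gives this step a reaction energy of -56.9 kcal/mol on the same geometries.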